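`CC(=O)/[CH:7]=[N+:8](/C)[O-:6].CC(C)[C:3]#[CH:5]`

Notes for later. Start with the drawing. C7 carries an acetyl group and one hydrogen, and it is double-bonded to N8. N8 carries a methyl group and a formal plus charge. O6 is bonded to N8 and carries a formal minus charge, which gives the three-atom unit C7, N8, O6. The carbonyl carbon of the acetyl group is bonded directly to C7, and its oxygen plays no part in the drawn changes. In the other partner, C3 and C5 are the two ends of a triple bond. C3 carries an isopropyl group and C5 carries one hydrogen.

The reaction as drawn: `CC(=O)/[CH:7]=[N+:8](/C)[O-:6].CC(C)[C:3]#[CH:5]>>CC(=O)[C@@H:7]1[N:8](C)[O:6][CH:5]=[C:3]1C(C)C`

As drawn, from left to right, this step is a 1,3-dipolar cycloaddition of a nitrone to an alkyne.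

Reading the two sides against each other, two bonds form: C7-C3 and O6-C5. The drawing pairs C7 with the carbon that bears the isopropyl group, and O6 with the carbon that bears the hydrogen. C7-N8 drops to a single bond. C3-C5 is triple on the left and double on the right. N8 and O6 carry no formal charge on the right. The product as drawn holds a five-membered ring. Going round it, the atoms run C7, N8, O6, C5, C3. In that product C7 is a stereocentre, with the acetyl group, its hydrogen, N8 and C3 around it.

Conventions before any numbers. Energies are given in electronic energy at B3LYP-D3(BJ)/def2-SVP in the gas phase and a barrier is counted from the complex of the two partners, unless something else is named. Charges are IAO charges and bond orders are Wiberg bond orders in the IAO basis.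

Where does the transition state lie? The transition state is reached at 42% of the stretch of the path in which the bonds change. The atom pairs to watch at that point are C7 with C3 and O6 with C5: 42% into the stretch of the path in which the bonds change, the electronic energy at B3LYP-D3(BJ)/def2-SVP in the gas phase stands at 16.1 kcal/mol above the complex of the two partners; C7-C3 is 2.23 Å long (bond order 0.31), O6-C5 is 2.03 Å long (0.36).

For the climb, the calculation gives a barrier that comes to 16.1 kcal/mol above the complex of the two partners, in electronic energy at B3LYP-D3(BJ)/def2-SVP in the gas phase. Beside it stands a barrier that comes to 18.6 kcal/mol above the complex of the two partners, in electronic energy at ωB97M-V/def2-TZVP//B3LYP-D3(BJ)/def2-SVP in the gas phase.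

How far have the bond changes come at the saddle point? Judged by how far the bond changes have come at the transition state, 33% on average (under 40% early, over 60% late), the transition state is early; the per cent of the stretch says where it lies on the way, which is another measure. Which of the two new bonds has come further there? O6-C5 and C7-C3 are about equally far along at the transition state.

And along the whole path, do C7-C3 and O6-C5 change together or one after the other? Along the path O6-C5 and C7-C3 change together. C7-C3 reaches half of its change at 55% of the stretch of the path in which the bonds change, and O6-C5 reaches half of its change at 55% of that stretch. The path has a single stage.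

Back to the same atom pairs, C7 with C3 and O6 with C5: 98% into the stretch of the path in which the bonds change, the electronic energy at B3LYP-D3(BJ)/def2-SVP in the gas phase stands at 27.0 kcal/mol below the complex of the two partners; C7-C3 is 1.61 Å long (bond order 0.91), O6-C5 is 1.43 Å long (0.99).

One caution: the point at 98% of that stretch is not the path's end: its energy stands 12.1 kcal/mol above the minimum at the product end of the path. The step comes with a -39.1 kcal/mol reaction energy between the minima at the two ends of the path, in electronic energy at B3LYP-D3(BJ)/def2-SVP in the gas phase.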